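`CC(C)/[CH:9]=[S+:1]/[O-:3].C[C:6](C)=[CH:2]C=O>>CC(C)[C@@H:9]1[S:1][O:3][C@@H:2](C=O)[C:6]1(C)C`

`CC(C)/[CH:9]=[S+:1]/[O-:3].C[C:6](C)=[CH:2]C(F)F>>CC(C)[C@H:9]1[S:1][O:3][C@H:2](C(F)F)[C:6]1(C)C`

As drawn, from left to right, either reaction is a 1,3-dipolar cycloaddition of a sulfine (a thiocarbonyl oxide) to an alkene.

A single group separates the two reactions: the formyl member carries a formyl group on C2 of the alkene, and the difluoromethyl member carries a difluoromethyl group on that same atom. The sulfine is the same molecule in both members. Its C9 bears an isopropyl group and a hydrogen and is double-bonded to S1, which carries the formal positive charge and is singly bonded to O3, the site of the formal negative charge. In the alkene, C6 bears two methyl groups and is double-bonded to C2, which bears one hydrogen beside the changed group. In both members two new bonds form, C9-C6 and O3-C2, and the two ends of the sulfine thereby add across the alkene. C9-S1 drops to a single bond, C6-C2 drops to a single bond, and, as drawn, no bond breaks outright. The changed group stands directly on C2, an atom that gains a bond, and C2 is the neighbour of C6, which gains the other one. Each product is a saturated five-membered ring running through C9, S1, O3, C2 and C6, with S1 and O3 neutral. It keeps the isopropyl group on C9 and the two methyl groups on C6, and on C2 it holds the formyl group in the formyl member and the difluoromethyl group in the difluoromethyl member.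

Gaps of 1.0 kcal/mol or less are left uncalled; the numbers compared are electronic energies at B3LYP-D3(BJ)/def2-SVP; either member's barrier starts from the separated molecules; each structure is the one optimised in the gas phase, and the solvent model is laid on it by a single point.

For the formyl member the barrier in the gas phase is 10.7 kcal/mol, for the difluoromethyl member it is 8.4 kcal/mol: the difluoromethyl member has the lower one, by 2.3 kcal/mol.

In a conductor-like polarizable continuum model of acetonitrile the barrier is 13.9 kcal/mol for the formyl member and 12.2 kcal/mol for the difluoromethyl member: the two lie 1.7 kcal/mol apart, and the difluoromethyl member has the lower barrier.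

The change from the gas phase to the conductor-like model of acetonitrile moves the formyl member's barrier by +3.2 kcal/mol and the difluoromethyl member's by +3.8 kcal/mol; taken as the difluoromethyl member's barrier less the formyl member's, the gap is -2.3 kcal/mol in the gas phase and -1.7 kcal/mol in the conductor-like model of acetonitrile, a move of 0.6 kcal/mol.

Over 436 counted pairs, made of 356 reactions of this class, a barrier's move has a median size of 2.2 kcal/mol, a gap's move one of 0.7 kcal/mol, and eight of ten gaps move by no more than 1.1 kcal/mol; among the 297 pairs with a called gap in the gas phase the order is the same in the conductor-like model of acetonitrile for 252, the other way round for none and too close to call for 45; the count holds this pair too.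

As for a further pair of this class, the estimate of the gap in the conductor-like model of acetonitrile is the gap in the gas phase, to within 1.1 kcal/mol in eight cases of ten; against a gap's 0.7 kcal/mol, a barrier's own median move is 2.2 kcal/mol: twice as much or more; how true the continuum model is lies outside these numbers.

Worked on this pair: a move of 0.6 kcal/mol, within the 1.1 kcal/mol that eight of ten keep; the order of the two holds, with the difluoromethyl member the lower in the gas phase as in the conductor-like model of acetonitrile.

How often such an estimate holds was counted on some computed cases of the class; for further cases it may hold less often.

Oxidised sulfur needs a larger basis than def2-SVP. B3LYP-D3(BJ)/def2-SVP puts the gas-phase barriers too low: on the same geometries ωB97M-V/def2-TZVP gives 22.5 kcal/mol for the formyl member and 21.3 kcal/mol for the difluoromethyl member. In acetonitrile, by the same solvent shifts as above, they become 25.7 kcal/mol for the formyl member and 25.1 kcal/mol for the difluoromethyl member, so there the two barriers are too close to rank.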